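`N#Cc1cccc([C:7]#[N+:6][O-:8])c1.C[C:9]#[CH:4]>>C[c:9]1[o:8][n:6][c:7](-c2cccc(C#N)c2)[cH:4]1`

`N#Cc1cccc([C:7]#[N+:6][O-:8])c1.CO[C:9]#[CH:4]>>CO[c:9]1[o:8][n:6][c:7](-c2cccc(C#N)c2)[cH:4]1`

Read from left to right, both reactions drawn here are of one class: each is a 1,3-dipolar cycloaddition of a nitrile oxide to an alkyne.

The single change between the two structures is the group on C9 of the alkyne: a methyl group in the methyl member, and a methoxy group, joined to C9 through its own oxygen atom, in the methoxy member. The alkyne is propyne in the methyl member and methoxyethyne in the methoxy member; in each, C9 is triply bonded to C4, and C4 carries a hydrogen atom. The other reactant is common to both members: a benzene ring bearing the nitrile oxide unit, in which C7 is triply bonded to N6 and N6 is singly bonded to O8, with a positive formal charge on N6 and a negative one on O8. A cyano group stands on the same benzene ring, meta to the nitrile oxide unit. In each member two bonds form, C7-C4 and O8-C9, and no bond breaks. The changed group sits directly on C9, an atom that gains a bond. The products are isoxazoles, whose five ring atoms are O8, N6, C7, C4 and C9. Each ring carries the cyanophenyl group on C7, a hydrogen atom on C4 and the member's own group on C9.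

Both levels use one set of geometries, optimised at B3LYP-D3(BJ)/def2-SVP; the zero of both barriers is the separated molecules; every barrier below is an electronic energy in the gas phase; at 1.0 kcal/mol or less a gap counts as too close to call. At B3LYP-D3(BJ)/def2-SVP the barrier is 10.0 kcal/mol for the methyl member and 7.5 kcal/mol for the methoxy member; between the two lies a gap of 2.5 kcal/mol, the methoxy member being the lower. The methyl member's barrier stands at 14.3 kcal/mol and the methoxy member's at 13.1 kcal/mol at ωB97M-V/def2-TZVP, a gap of 1.2 kcal/mol with the methoxy member as the lower. The change from B3LYP-D3(BJ)/def2-SVP to ωB97M-V/def2-TZVP moves the methyl member's barrier by +4.3 kcal/mol and the methoxy member's by +5.6 kcal/mol; taken as the methoxy member's barrier less the methyl member's, the gap is -2.5 kcal/mol at B3LYP-D3(BJ)/def2-SVP and -1.2 kcal/mol at ωB97M-V/def2-TZVP, a move of 1.3 kcal/mol. Across 182 counted pairs of 139 reactions in this class, by size, the median move is 4.2 kcal/mol for a barrier and 0.3 kcal/mol for a gap, and eight gaps of ten move by 0.8 kcal/mol or less; among the 99 pairs with a called gap at B3LYP-D3(BJ)/def2-SVP the order is the same at ωB97M-V/def2-TZVP for 88, the other way round for none and too close to call for 11; this pair is among those counted. Where a further pair of the class comes in, the gap at ωB97M-V/def2-TZVP is estimated as the gap at B3LYP-D3(BJ)/def2-SVP, plus or minus 0.8 kcal/mol in eight cases of ten; a barrier by itself moves by 4.2 kcal/mol in the median, at least twice as far as a gap (0.3 kcal/mol); the 0.8 kcal/mol comes from the spread of the gaps' moves and says nothing of the error of either level. Here the gap moves by 1.3 kcal/mol, which is beyond the allowance of 0.8 kcal/mol; the order of the two holds, with the methoxy member the lower at B3LYP-D3(BJ)/def2-SVP as at ωB97M-V/def2-TZVP.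

How often such an estimate holds was counted on some computed cases of the class; for further cases it may hold less often.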